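I have one reaction in front of me: `c1cccc(OC)[c:7]1[CH:8]Cc1nn(c(c1)-c1ccc(cc1)Cl)-c1ccc(cc1)OC.O=C(OC)[CH:4]=[CH2:9]>>c1[c:7]([C@@H:8](Cc2nn(-c3ccc(OC)cc3)c(-c3ccc(cc3)Cl)c2)[CH2:9][CH:4]C(OC)=O)c(ccc1)OC`. The forecaster pictured a secondary benzylic radical at C8 attacking C9, the unsubstituted terminal carbon of the methyl acrylate. The change drawn is an attack of a carbon radical on an alkene that carries an acceptor group. I read the drawn bonds and commit to them. C8-C9 forms. C9-C4 falls to a single bond. The unpaired electron is drawn on C8 in the substrate and on C4 in the product, and C4 carries the ester group.

How high should the barrier be? The forecaster reasoned that delocalisation into the aryl ring through C7 would make the radical fairly stable. The ortho methoxy group should make C8 slightly more nucleophilic. The forecaster expected a favourable polar match with the acrylate to lower the barrier. The forecaster expected the substituent bearing the pyrazole ring to cost something when C8 pyramidalises. Attack at the terminal C9 should keep the alkene side free of such cost. The step would give up benzylic delocalisation and gain only the weaker stabilisation of an ester-conjugated radical. The barrier should be higher than for a simple alkyl radical. The forecaster also argued that attraction between the two partners would be partly lost at the saddle point. That loss should add to the barrier. The forecaster concluded with one figure for the barrier. For the forming bond, the forecaster inferred a separation from other additions of stabilised carbon radicals to acrylates.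

Now I turn to the calculated structures. OrbMol v2 (a neural network potential) produced energies and structures. Values are gas-phase electronic energy, measured from the partners' complex.

I take the energy next. The climb comes out as a barrier of 9.1 kcal/mol. The blind guess of 11.0 kcal/mol for the barrier came out 1.9 kcal/mol too high. Next comes a reaction energy of -13.8 kcal/mol from the first minimum to the last. Just one starting arrangement and conformer of the partners was followed.

On to the bonds, one at a time. The alkene bond of the acrylate appears as C9-C4 at 1.33 Å at the path's start, C9-C4 at 1.37 Å in the transition structure and C9-C4 at 1.48 Å at the end of the path. The bond from the radical carbon to the ring appears as C8-C7 at 1.40 Å at the path's reactant end, C8-C7 at 1.45 Å in the transition structure and C8-C7 at 1.52 Å at the product end. The new bond remains. The optimised structures have C8-C9 of length 1.56 Å at the product end and C8-C9 at 2.17 Å in the transition structure. The forecast of 2.28 Å for C8-C9 turned out 0.11 Å too long. The potential imitates ωB97M-V/def2-TZVPD.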